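Let us start with what sits around the reacting atoms in `CCC(=O)[C@@H:9]([CH:5]=[CH2:2])[O:3][C:8](N(C)C)=[CH2:4]>>CCC(=O)/[CH:9]=[CH:5]/[CH2:2][CH2:4][C:8](N(C)C)=[O:3]`. C8 carries a dimethylamino group, a single bond to O3 and a double bond to the methylene end C4. C9 carries O3, a propanoyl group and a vinyl group whose end carbon is C2. The step drawn here, read from left to right, is a Claisen-type [3,3]-sigmatropic rearrangement of an allyl vinyl or allyl aryl ether, sulfide or amine. Reading across the arrow, we see that C4-C2 forms and O3-C9 breaks. C8-O3 rises to a double bond and C4-C8 drops to a single bond. C9-C5 rises to a double bond and C5-C2 drops to a single bond. The six reacting atoms form a ring, a boat at the saddle point, and the carbonyl group on C9 is s-cis.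

How high should this climb be? The forecaster reasoned that the dimethylamino group on C8 would lower the barrier below that of a plain vinyl ether. The forecaster expected the boat to cost extra over a chair through eclipsing and poorer orbital overlap. It reasoned that the substituent on C9 would add further cost in the boat.

And where should the step end? The forecaster judged the new amide carbonyl at C8 to be the main driving force. It expected the conjugated enone to add a further gain. Both should make the step run downhill.

Now we turn to the calculation, and we fix our terms: energies are given in electronic energy at ωB97M-V/def2-TZVP//B3LYP-D3(BJ)/def2-SVP in the gas phase and a barrier is counted from the reactant at its lowest located minimum, unless something else is named. The boat saddle point stands at a barrier of 26.8 kcal/mol at ωB97M-V/def2-TZVP//B3LYP-D3(BJ)/def2-SVP in the gas phase, in electronic energy, above the reactant at its lowest located minimum. The blind forecast of 29.0 kcal/mol for the barrier in electronic energy above the reactant at its lowest located minimum at ωB97M-V/def2-TZVP//B3LYP-D3(BJ)/def2-SVP in the gas phase turned out 2.2 kcal/mol too high.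

Next we keep the same structures and swap the level. With the saddle point and the minima on both sides kept as optimised at B3LYP-D3(BJ)/def2-SVP, the barrier in electronic energy above the reactant at its lowest located minimum in the gas phase comes to 18.4 kcal/mol at B3LYP-D3(BJ)/def2-SVP, 28.0 kcal/mol at M06-2X/def2-TZVP, 26.2 kcal/mol at ωB97X-D/def2-SVP, 26.2 kcal/mol at ωB97X-D/def2-TZVP and 26.8 kcal/mol at ωB97M-V/def2-TZVP. We take the shifts one at a time, each against the level that made the geometries. Going from B3LYP-D3(BJ)/def2-SVP to M06-2X/def2-TZVP//B3LYP-D3(BJ)/def2-SVP, in electronic energy in the gas phase, raises the barrier, counted from the reactant at its lowest located minimum, by 9.6 kcal/mol. Likewise, going from B3LYP-D3(BJ)/def2-SVP to ωB97X-D/def2-SVP//B3LYP-D3(BJ)/def2-SVP, in electronic energy in the gas phase, raises the barrier, counted from the reactant at its lowest located minimum, by 7.8 kcal/mol, and going from B3LYP-D3(BJ)/def2-SVP to ωB97X-D/def2-TZVP//B3LYP-D3(BJ)/def2-SVP, in electronic energy in the gas phase, raises the barrier, counted from the reactant at its lowest located minimum, by 7.8 kcal/mol.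

That leaves the far side of the saddle point. The path ends with a reaction energy of -41.3 kcal/mol at ωB97M-V/def2-TZVP//B3LYP-D3(BJ)/def2-SVP in the gas phase, in electronic energy, between the minima at the two ends of the path. The same path carries a reaction energy of -42.6 kcal/mol at B3LYP-D3(BJ)/def2-SVP in the gas phase, in electronic energy, between the minima at the two ends of the path. Beside these stands a reaction energy of -34.6 kcal/mol at ωB97M-V/def2-TZVP//B3LYP-D3(BJ)/def2-SVP in the gas phase, in electronic energy, between the reactant and the product, each at its lowest located minimum. The blind forecast of -27.0 kcal/mol for the reaction energy in electronic energy between the reactant and the product, each at its lowest located minimum at ωB97M-V/def2-TZVP//B3LYP-D3(BJ)/def2-SVP in the gas phase turned out 7.6 kcal/mol too high.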